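I start with what is drawn. The dipole is `C[C:7]#[N+:2][O-:6]` in both reactions. Its carbon is C7, its nitrogen N2 and its oxygen O6. The alkene is `C/[CH:4]=[CH:9]\Cl` in one reaction and `C/[CH:4]=[CH:9]\OC` in the other. I call these the chloro member and the methoxy member. C4 carries a methyl group in both. C9 carries the group that varies. I read the reacting atoms next. O6-C9 forms, and C7-C4 forms, and C4-C9 drops to a single bond, and C7-N2 drops from a triple to a double bond. The reacting atoms make a ring of five atoms. That places the changed group directly on an atom that receives a new bond. It sits one atom away from C4, the other alkene carbon. I commit to that picture.

From the structures one would expect the group on C9 to decide matters by its electronic effect. The forecaster reasoned that a methoxy group would raise the occupied orbital of the alkene and strengthen its main interaction with the dipole. It reasoned that chlorine would be a much weaker pi donor and would withdraw density inductively. The forecaster expected a smaller charge-transfer stabilisation with chlorine. The forecaster expected the methoxy member to have the lower barrier and the chloro alkene to be the more sluggish partner. It guessed a size for the gap between the two barriers too.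

I fix the convention now: energies are given in electronic energy at ωB97M-V/def2-TZVP//B3LYP-D3(BJ)/def2-SVP in the gas phase, unless something else is named, and a barrier is counted from the separated molecules. On the direction of the effect, the blind forecast that the methoxy member would have the lower barrier holds: the barrier in electronic energy above the separated molecules at ωB97M-V/def2-TZVP//B3LYP-D3(BJ)/def2-SVP in the gas phase for the methoxy member, 12.5 kcal/mol, is lower than that for the chloro member, 17.2 kcal/mol. The blind forecast of 2.0 kcal/mol for the gap by which the methoxy member would lie below the other, both barriers taken in electronic energy above the separated molecules at ωB97M-V/def2-TZVP//B3LYP-D3(BJ)/def2-SVP in the gas phase, came out 2.7 kcal/mol too small. Set side by side in the calculation, the barrier in electronic energy above the separated molecules at ωB97M-V/def2-TZVP//B3LYP-D3(BJ)/def2-SVP in the gas phase of the chloro member lies 4.7 kcal/mol above that of the methoxy member.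

Now I open each transition state. I begin at the carbon that carries the changed group. The bond to ask about there is O6-C9. O6-C9 at the transition state of the methoxy member, 2.49 Å, is longer than that bond at the transition state of the chloro member, 2.35 Å. Then I move across the ring to the other forming bond. C7-C4 at the transition state of the methoxy member, 2.21 Å, is longer than that bond at the transition state of the chloro member, 2.17 Å.

Next I ask how the two forming bonds share the change. I need a definition for that. Bond orders are Wiberg bond orders in the IAO basis, at B3LYP-D3(BJ)/def2-SVP. The two members are about the same in the mean share of their change in bond order that the two forming bonds have made and the synchronicity, all at the transition state. I place the saddle points on the path: the transition state is early in both members.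

Where does each step end? The products are `CC1=NO[C@H](Cl)[C@@H]1C` and `CO[C@@H]1ON=C(C)[C@@H]1C`, each with a ring of five atoms as drawn. The reaction energy in electronic energy between the separate, relaxed molecules of the two sides at ωB97M-V/def2-TZVP//B3LYP-D3(BJ)/def2-SVP in the gas phase for the methoxy member, -54.4 kcal/mol, is lower than that for the chloro member, -50.2 kcal/mol.

I make one more check on the pair of barriers. The barrier in electronic energy above the separated molecules at B3LYP-D3(BJ)/def2-SVP in the gas phase for the methoxy member, 7.5 kcal/mol, is lower than that for the chloro member, 12.8 kcal/mol.

Does the O6-C9 distance at the transition state go along with the barrier here?

In this pair the lower barrier in electronic energy above the separated molecules at ωB97M-V/def2-TZVP//B3LYP-D3(BJ)/def2-SVP in the gas phase goes with the longer O6-C9 distance at the transition state.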